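Which bonds have to be made and broken when the ring of this molecule opens: `C[Si](C)(C)[C@@H:9]1[C:2](=O)[CH:6]=[C:3]1c1ccncc1>>C[Si](C)(C)/[CH:9]=[C:3](\c1ccncc1)[CH:6]=[C:2]=O`?

The step drawn here, read from left to right, is an electrocyclic ring opening of a cyclobutenone to a vinylketene.

C2-C9 breaks. That is the one bond lost, and the two atoms it joined stay linked through the chain C2, C6, C3, C9. No link forms between atoms that were unbonded in the reactant. The remaining changes are changes of bond order: C2-C6 rises to a double bond, C3-C9 rises to a double bond, and C6-C3 drops to a single bond.

Now look at what carries these changes. The reactant is a four-membered ring of carbon atoms: C9 is bonded to C2, C2 to C6, C6 to C3, and C3 to C9. C2 is the carbonyl carbon of the ring, with a double bond to its oxygen and single bonds to C9 and C6. C6 carries one hydrogen and is doubly bonded to C3. C3 carries a pyridine ring, joined through the carbon opposite the ring nitrogen. C9 is the saturated carbon of the ring: it holds a hydrogen and a trimethylsilyl group, and it is a stereocentre, drawn with one definite configuration. So the bond that breaks joins the carbonyl carbon to the carbon that bears silicon.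

The four-membered ring is gone from the product, and the pyridine ring and the trimethylsilyl group are still in place. New is the ketene end, where C2 bears its oxygen and a double bond to C6, and new is the alkene between C3 and C9. C9 is no longer a stereocentre. Across C3-C9 the drawn geometry places the trimethylsilyl group on the same side as the pyridine ring.

In this class one molecule passes through the saddle point; level, geometries and harmonic frequencies: B3LYP-D3(BJ)/def2-SVP; an ideal gas, 298.15 K, 1 atm; barriers count from the reactant at its lowest located minimum.

A Gibbs free energy of activation adds to the electronic barrier the changes in zero-point energy, thermal enthalpy and, times minus the temperature, entropy.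

A correction of -1.9 kcal/mol leads from 24.9 kcal/mol in electronic energy to 23.0 kcal/mol in free energy.

One molecule keeps its translation and nearly all its rotation: the entropy term alone comes to -0.4 kcal/mol.

In the 606 reactions counted for this class the median correction is -1.8 kcal/mol, four in five from -2.4 kcal/mol to -1.3 kcal/mol; here it lies inside that range.

A margin of 0.6 kcal/mol around the electronic barrier less 1.8 kcal/mol took in at least four in five of these reactions: keep it for a further reaction.

24.9 kcal/mol less 1.8 kcal/mol leaves 23.1 kcal/mol; computed: 23.0 kcal/mol; the gap, 0.1 kcal/mol, lies inside the margin.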